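`[Pd+:1]<-1<-2(<-[CH:2](=[CH2:5]1)C#N)([c:4]1cc(cc(-c3nc(C)[nH]c3-c3cc(cc(c3)Cl)Cl)c1)Cl)<-[P:6](C)(C)CC[P:3]2(C)C`

The organic partner is an aryl ring that sits on Pd1 through C4, and beside it acrylonitrile is held side-on through C2 and C5, with the nitrile on C2. The ring also carries a chlorine and an imidazole, and that imidazole bears a methyl group and a dichlorophenyl group. Here is the step, from the aryl acrylonitrile complex of palladium to its insertion product: `[Pd+:1]<-1<-2(<-[CH:2](=[CH2:5]1)C#N)([c:4]1cc(cc(-c3nc(C)[nH]c3-c3cc(cc(c3)Cl)Cl)c1)Cl)<-[P:6](C)(C)CC[P:3]2(C)C>>[Pd+:1]<-12<-3(<-[P:3](CC[P:6]3(C)C)(C)C)<-[cH]3[c:4]1([CH2:5][C@@H:2]2C#N)cc(cc3Cl)-c1nc(C)[nH]c1-c1cc(Cl)cc(Cl)c1`. In kind, the step is an insertion of an alkene into a bond between cationic palladium and an aryl carbon. In the drawing C4-C5 forms while Pd1-C5 breaks, Pd1-C4 loosens, Pd1-C2 goes from dative to single and C2-C5 drops from a double to a single bond. OrbMol v2 (a neural network potential) yielded both energies and geometries. In the starting complex Pd1 carries bis(dimethylphosphino)ethane. The complex is a cation with one charge, computed without a counterion. In the end form C5 is a methylene that links C4 to C2, and C2 sits on Pd1 with the nitrile still attached. On Pd1, C4 lies opposite P3 at the start and C2 opposite P6 at the end, and no rearranged form was calculated. The alkene starts near the plane of the other ligands, so no turn from an upright form is in the barrier. At the end the ring that moved is held side-on by Pd1, through C4 and a neighbouring carbon, drawn as two arrows.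

The forecaster was given the drawing, the kind of step, the method and a note on the starting form, but no number. The forecaster saw a cationic centre held by a strongly donating chelate of small bite, and it counted on little reorganisation cost at the start. It took the cyano group to make the alkene electron-poor, with C5 a good acceptor for the migrating aryl group and C2 staying on the metal as a carbon stabilised by that group. It judged this the favoured regiochemistry, worth a barrier slightly below that of a plain olefin. Against this it set the electron-rich phosphines, which held the aryl group firmly and weakened alkene activation a little, while it dismissed the meta substituents as remote and harmless. It reasoned that trading a pi bond for a sigma bond, with the vacant site partly refilled by the ring, made the step clearly exothermic. For the saddle point it pictured a three-centre arrangement, with C4 pivoting while still held by the metal through its sigma lobe and Pd1-C4 stretched only a little.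

Now the calculation, starting with the new bond. C4-C5 comes to 2.06 Å at the transition state, against 2.67 Å in the first minimum and 1.52 Å in the second minimum. On C4-C5 in the transition structure the forecaster offered 2.02 Å, which is 0.04 Å too short. Pd1-C4 is 2.06 Å in the first minimum and 2.13 Å at the saddle. On Pd1-C4 at the transition state the forecaster offered 2.12 Å, which is 0.01 Å too short. At the transition state Pd1-C5 is 2.31 Å; it is 2.34 Å in the first minimum and 2.73 Å in the second minimum. C2-C5 runs from 1.36 Å in the first minimum to 1.43 Å at the transition state and to 1.54 Å in the second minimum. At the saddle point Pd1-C2 is 2.14 Å, in the second minimum 2.09 Å. Pd1-P3 stands at 2.30 Å at the transition state, against 2.36 Å in the first minimum and 2.23 Å in the second minimum. Pd1-P6 stands at 2.30 Å at the transition state, against 2.26 Å in the first minimum and 2.36 Å in the second minimum. In the first minimum the angle P3-Pd1-P6 is 85°, at the transition state 85°, in the second minimum 87°. OrbMol v2 aims to copy ωB97M-V/def2-TZVPD, and a small network trained at this level on like steps corrected its electronic energies. That leaves the energies. The zero is the starting minimum, in gas-phase electronic energy, save where noted. The insertion takes a climb of 6.1 kcal/mol in electronic energy to the saddle point. The barrier belongs to one initial conformer. For the barrier in electronic energy the forecast stood at 14.0 kcal/mol, 7.9 kcal/mol too high. Next comes 6.7 kcal/mol as the free energy of activation at 298 K and one atmosphere (Grimme's treatment of low modes). The thermal terms stem from the potential without the correction. The end lies 26.1 kcal/mol below the start in electronic energy. The guess for end minus start in electronic energy, -16.0 kcal/mol, lay 10.1 kcal/mol too high. The free energy of the step at 298 K comes to -24.5 kcal/mol. Just this one step of the cycle was calculated.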